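Two bonds change in the step `C1c2c(C[C@H](C[N:4](Cc3cccc(C)n3)CCCCN)N1)cccc2.C(=C)[CH2:8][Br:1]>>C=C[CH2:8][N@+:4](CCCCN)(Cc1cccc(C)n1)C[C@H]1Cc2ccccc2CN1.[Br-:1]`: N4-C8 forms and C8-Br1 breaks. In the substrate, N4 is a tertiary nitrogen bearing three carbon groups, and in the allyl bromide, C8 carries Br1. The substrate holds three further nitrogen atoms, but the step as drawn involves N4 alone. In the product, N4 bears four carbon groups and a formal positive charge, and Br1 stands apart as bromide with a formal negative charge. As drawn, the step is a halide displacement at carbon by a tertiary amine. How high is the barrier of this step? Is it one number or several? What changes with the kind of energy, and what changes with the place from which the count begins?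

For a first answer, values are gas-phase electronic energy, measured from the separated molecules, unless said otherwise. Both geometries and energies were taken from OrbMol v2, a neural network potential. This step has a barrier of 18.6 kcal/mol, in electronic energy, above the separate molecules. The path started from one initial conformer.

Free energy comes next, with the low modes treated after Grimme. In that treatment, the entropy of each vibration lies between that of a harmonic oscillator and that of a free rotor, the softer the vibration the closer to the rotor, while zero-point energy and enthalpy stay harmonic. In free energy (1 atm, 298 K, Grimme's treatment of low modes), the barrier counted from the separated molecules lies 16.6 kcal/mol higher than in electronic energy. The same saddle point then carries a barrier of 35.2 kcal/mol, in free energy, above the separate molecules.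

From where is the barrier counted? Two partners offer two candidates: the molecules apart, and the pair that they form. Counting from the two partners' complex instead of the isolated molecules adds 10.2 kcal/mol to the electronic barrier. The step then has a barrier of 28.8 kcal/mol, in electronic energy, above the two partners' complex. Its free-energy counterpart is a barrier of 31.2 kcal/mol, in free energy, above the two partners' complex. The potential approximates ωB97M-V in def2-TZVPD.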